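`CC(C)[C:7]([C-:8](S(C)(=O)=O)[N+:2](C)=[CH2:3])=[O:6]`

Take your pencil and start with the reactant. What sits on C8? It carries a formal negative charge and a methylsulfonyl group, and it is bonded to both N2 and C7. N2 carries a formal positive charge and a methyl group, and it has a double bond to the methylene end, C3. C7 carries an isopropyl group and is double-bonded to the oxygen O6.

Now write the step out: `CC(C)[C:7]([C-:8](S(C)(=O)=O)[N+:2](C)=[CH2:3])=[O:6]>>CC(C)[C:7]1=[C:8](S(C)(=O)=O)[N:2](C)[CH2:3][O:6]1`.

As drawn, from left to right, this step is a ring closure of an acyl azomethine ylide to a 4-oxazoline.

What changes in the drawing? C3-O6 forms. C7-O6 drops to a single bond, N2-C3 drops to a single bond, and C8-C7 rises to a double bond. How many atoms are in the new ring? Count O6, C3, N2, C8 and C7 in the product as drawn, and you get five.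

The saddle point and the minima on both sides were optimised at B3LYP-D3(BJ)/def2-SVP. Each of the other levels you will meet today is a single point on those geometries. You have two questions to keep in mind. How high is the barrier of this step at each level? And how far does that number differ from one level to another?

What follows is electronic energy at B3LYP-D3(BJ)/def2-SVP in the gas phase, with each barrier counted from the reactant at its lowest located minimum, wherever nothing else is named.

The calculation finds a 2.3 kcal/mol barrier at B3LYP-D3(BJ)/def2-SVP in the gas phase, in electronic energy, above the reactant at its lowest located minimum. Keep the same geometries and you next have a 2.1 kcal/mol barrier at B3LYP-D3(BJ)/def2-TZVP//B3LYP-D3(BJ)/def2-SVP in the gas phase, in electronic energy, above the reactant at its lowest located minimum. Turn to the next pair of levels. The first of them gives a 2.6 kcal/mol barrier at M06-2X/6-31G(d)//B3LYP-D3(BJ)/def2-SVP in the gas phase, in electronic energy, above the reactant at its lowest located minimum. Its partner gives a 3.2 kcal/mol barrier at M06-2X/def2-TZVP//B3LYP-D3(BJ)/def2-SVP in the gas phase, in electronic energy, above the reactant at its lowest located minimum. The fifth level completes your list with a 1.2 kcal/mol barrier at ωB97M-V/def2-TZVP//B3LYP-D3(BJ)/def2-SVP in the gas phase, in electronic energy, above the reactant at its lowest located minimum.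

And the far end of the path, the product? Take the levels in the same order. You begin with a reaction energy of -11.1 kcal/mol at B3LYP-D3(BJ)/def2-SVP in the gas phase, in electronic energy, between the reactant and the product, each at its lowest located minimum. Next comes a reaction energy of -11.2 kcal/mol at B3LYP-D3(BJ)/def2-TZVP//B3LYP-D3(BJ)/def2-SVP in the gas phase, in electronic energy, between the reactant and the product, each at its lowest located minimum. The third entry is a reaction energy of -18.4 kcal/mol at M06-2X/6-31G(d)//B3LYP-D3(BJ)/def2-SVP in the gas phase, in electronic energy, between the reactant and the product, each at its lowest located minimum. The fourth is a reaction energy of -16.7 kcal/mol at M06-2X/def2-TZVP//B3LYP-D3(BJ)/def2-SVP in the gas phase, in electronic energy, between the reactant and the product, each at its lowest located minimum. The fifth is a reaction energy of -17.4 kcal/mol at ωB97M-V/def2-TZVP//B3LYP-D3(BJ)/def2-SVP in the gas phase, in electronic energy, between the reactant and the product, each at its lowest located minimum.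

Now set each barrier beside the one at the geometry's own level. What happens at the first change? In electronic energy in the gas phase, the change from B3LYP-D3(BJ)/def2-SVP to B3LYP-D3(BJ)/def2-TZVP//B3LYP-D3(BJ)/def2-SVP moves the barrier, counted from the reactant at its lowest located minimum, by 0.2 kcal/mol: the two values count as about the same. And at the second? In electronic energy in the gas phase, the change from B3LYP-D3(BJ)/def2-SVP to M06-2X/6-31G(d)//B3LYP-D3(BJ)/def2-SVP moves the barrier, counted from the reactant at its lowest located minimum, by 0.3 kcal/mol: the two values count as about the same. Go on to the third: in electronic energy in the gas phase, the change from B3LYP-D3(BJ)/def2-SVP to M06-2X/def2-TZVP//B3LYP-D3(BJ)/def2-SVP moves the barrier, counted from the reactant at its lowest located minimum, by 0.9 kcal/mol: the two values count as about the same. That leaves the fourth: in electronic energy in the gas phase, the change from B3LYP-D3(BJ)/def2-SVP to ωB97M-V/def2-TZVP//B3LYP-D3(BJ)/def2-SVP lowers the barrier, counted from the reactant at its lowest located minimum, by 1.1 kcal/mol.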